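Which bonds change in `[CH:8]#[N+:1][S-:5].[CH:9]#[CH:3]>>[cH:8]1[n:1][s:5][cH:3][cH:9]1`, and what are the molecules on its two sides?

Two bonds have to be made, C8-C9 and S5-C3, and none has to be broken outright; C8-N1 and C9-C3 are each triple on the left and double in the Kekulé form on the right. The step drawn here, read from left to right, is a 1,3-dipolar cycloaddition of a nitrile sulfide to an alkyne.

One reactant, `[CH:8]#[N+:1][S-:5]`, is the parent nitrile sulfide: C8 carries one hydrogen and is triply bonded to N1, N1 bears a formal positive charge, and S5 at the end of the chain bears a formal negative charge. The other reactant, `[CH:9]#[CH:3]`, is ethyne, with one hydrogen on each of C9 and C3. The right side is a single molecule, `[cH:9]1[cH:8][n:1][s:5][cH:3]1`, isothiazole, a five-membered ring running C8, N1, S5, C3, C9, with one hydrogen on each carbon. N1 and S5 are formally neutral in it.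

The comparison is of electronic energies in the gas phase; one set of geometries, optimised at B3LYP-D3(BJ)/def2-SVP, serves both levels; each reaction energy is taken between the separate, relaxed molecules of the two sides. This step's reaction energy reads -82.6 kcal/mol at B3LYP/def2-SVP and -86.9 kcal/mol at B3LYP-D3(BJ)/def2-SVP, a shift of -4.3 kcal/mol. Within the class, over 396 counted steps, the same change of level shifts the reaction energy by -8.8 kcal/mol in the median, by -10.6 kcal/mol to -7.0 kcal/mol in eight of ten; among those counted, this step lies over that span. Given a further step of the class, take 8.8 kcal/mol off the value at B3LYP/def2-SVP, and the result estimates that step's reaction energy at B3LYP-D3(BJ)/def2-SVP, with a margin of 1.8 kcal/mol, that span's farthest reach from its median; the margin tells how well the one level can stand in for the other in this class, not how accurate either is. Worked on this step, -82.6 kcal/mol less 8.8 kcal/mol makes -91.4 kcal/mol, against -86.9 kcal/mol at B3LYP-D3(BJ)/def2-SVP; the two values lie 4.5 kcal/mol apart, outside the margin.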